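Two partners meet in `C1C[N+:2]([O-:9])=[CH:4]C1.CC(=O)OC[C:8]#[C:1]C>>CC(=O)OC[C:8]1=[C:1](C)[C@H:4]2CCC[N:2]2[O:9]1`, and the groups on the reacting atoms can be read straight off the drawing. The cyclic partner is a five-membered ring in which N2 carries the formal positive charge and O9, bonded to it, the formal negative one. C4 is double-bonded to N2 and bears one hydrogen and a ring methylene group. On the alkyne the two ends differ: C1 carries a plain methyl group, while C8 carries a methylene group bonded to the oxygen of an acetate ester.

The step drawn here, read from left to right, is a 1,3-dipolar cycloaddition of a nitrone to an alkyne.

The product shows how the ends pair up. Two bonds form, C4-C1 and O9-C8. C4-N2 drops to a single bond, and C1-C8 is a triple bond on the left and a double bond on the right. The new five-membered ring of the product holds O9, N2, C4, C1 and C8, and it shares the bond between N2 and C4 with the old ring. The ester and the methyl group stay where they are, now on the ring double bond.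

At the saddle point the reacting atoms form a ring of five atoms. That saddle point and the minima on both sides were optimised at B3LYP-D3(BJ)/def2-SVP, and every other level named below is a single point on those geometries.

A barrier is always a barrier at some level, and anyone planning around such a number needs to know what it is tied to. How far does the barrier at this saddle point differ when the basis set is changed? How far when the functional is changed? What happens with both changed at once? And what becomes of the reaction energy?

Unless something else is named, an energy here is an electronic energy at B3LYP-D3(BJ)/def2-SVP in the gas phase and a barrier is counted from the separated molecules.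

Take the basis set alone to begin with: in electronic energy in the gas phase, the change from B3LYP-D3(BJ)/def2-SVP to B3LYP-D3(BJ)/def2-TZVP//B3LYP-D3(BJ)/def2-SVP raises the barrier, counted from the separated molecules, by 4.7 kcal/mol.

Now keep the basis set and change the functional: in electronic energy in the gas phase, the change from B3LYP-D3(BJ)/def2-SVP to PBE0-D3(BJ)/def2-SVP//B3LYP-D3(BJ)/def2-SVP lowers the barrier, counted from the separated molecules, by 1.1 kcal/mol.

With both changed, in electronic energy in the gas phase, the change from B3LYP-D3(BJ)/def2-SVP to PBE0-D3(BJ)/def2-TZVP//B3LYP-D3(BJ)/def2-SVP raises the barrier, counted from the separated molecules, by 3.0 kcal/mol.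

For the remaining level, in electronic energy in the gas phase, the change from B3LYP-D3(BJ)/def2-SVP to ωB97M-V/def2-TZVP//B3LYP-D3(BJ)/def2-SVP raises the barrier, counted from the separated molecules, by 4.6 kcal/mol.

Those are the shifts, and the barriers themselves come next, in the same order of levels. For this one saddle point, the barrier in electronic energy above the separated molecules in the gas phase, always with the saddle point and the minima on both sides as optimised at B3LYP-D3(BJ)/def2-SVP, comes to 7.6 kcal/mol at B3LYP-D3(BJ)/def2-SVP, 12.3 kcal/mol at B3LYP-D3(BJ)/def2-TZVP, 6.5 kcal/mol at PBE0-D3(BJ)/def2-SVP, 10.6 kcal/mol at PBE0-D3(BJ)/def2-TZVP and 12.2 kcal/mol at ωB97M-V/def2-TZVP.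

The whole step, from the two separate molecules to the bicyclic product, has its own number at each level. The starting value is a reaction energy of -50.0 kcal/mol in electronic energy between the separate, relaxed molecules of the two sides at B3LYP-D3(BJ)/def2-SVP in the gas phase.

With the basis set changed, the calculation arrives at a reaction energy of -41.8 kcal/mol in electronic energy between the separate, relaxed molecules of the two sides at B3LYP-D3(BJ)/def2-TZVP//B3LYP-D3(BJ)/def2-SVP in the gas phase.

With the functional changed instead, the entry is a reaction energy of -56.4 kcal/mol in electronic energy between the separate, relaxed molecules of the two sides at PBE0-D3(BJ)/def2-SVP//B3LYP-D3(BJ)/def2-SVP in the gas phase.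

With both changed, the step comes out with a reaction energy of -50.1 kcal/mol in electronic energy between the separate, relaxed molecules of the two sides at PBE0-D3(BJ)/def2-TZVP//B3LYP-D3(BJ)/def2-SVP in the gas phase.

The remaining level has a reaction energy of -50.8 kcal/mol in electronic energy between the separate, relaxed molecules of the two sides at ωB97M-V/def2-TZVP//B3LYP-D3(BJ)/def2-SVP in the gas phase.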